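`FC(F)(F)O[C:2]1=[C:8](Cl)[CH2:1][N:5]=[N:9][CH2:6]1`

A trifluoromethoxy group on C2 and a chlorine atom on C8 stand directly beside the methylene carbons C6 and C1 in the reaction `FC(F)(F)O[C:2]1=[C:8](Cl)[CH2:1][N:5]=[N:9][CH2:6]1>>FC(F)(F)O[C:2]([C:8](Cl)=[CH2:1])=[CH2:6].[N:5]#[N:9]`. The step drawn here, read from left to right, is a retro-Diels-Alder loss of dinitrogen from a 3,6-dihydropyridazine to a diene. The reactant, `FC(F)(F)O[C:2]1=[C:8](Cl)[CH2:1][N:5]=[N:9][CH2:6]1`, is a six-membered ring of four carbons and two nitrogens: C2 and C8 share the ring's carbon-carbon double bond, and N5 and N9 share its nitrogen-nitrogen double bond. C1 links C8 to N5, and C6 links C2 to N9. The oxygen of the trifluoromethoxy group is the atom bound to C2; its other partner is a carbon bearing three fluorines. The product side holds two separate molecules. One is the open-chain diene `[CH2:1]=[C:8](Cl)[C:2](=[CH2:6])OC(F)(F)F`, with C1 and C6 as its two methylene ends and C2 and C8 as its inner carbons. The other is dinitrogen, `[N:5]#[N:9]`, made up of N5 and N9. C1-N5 and C6-N9 break, and no two atoms that stand apart in the reactant become bonded. C1-C8 and C2-C6 each rise to a double bond, C8-C2 drops to a single bond, and N9-N5 rises to a triple bond. A reaction energy is the difference between the separate, relaxed molecules of the two sides; all energies are electronic energies in the gas phase; the two levels differ in how the energy is computed, not in the structures: the geometries are those of B3LYP-D3(BJ)/def2-SVP. At M06-2X/def2-TZVP this step's reaction energy is -39.6 kcal/mol; at ωB97M-V/def2-TZVP it is -38.6 kcal/mol, a shift of +1.0 kcal/mol. Among the 345 steps counted for this class, shifts run from +0.6 kcal/mol to +1.8 kcal/mol in eight cases of ten, with a median of +1.1 kcal/mol; among those counted, this step lies inside that span. For a further step of this class, add 1.1 kcal/mol to its reaction energy at M06-2X/def2-TZVP to estimate the one at ωB97M-V/def2-TZVP, usually to within 0.7 kcal/mol, that span's farthest reach from its median; that margin is on the change of level alone. Applied to this step, the rule turns -39.6 kcal/mol into -38.5 kcal/mol (plus 1.1 kcal/mol); the value computed at ωB97M-V/def2-TZVP is -38.6 kcal/mol, a gap of 0.1 kcal/mol, inside the margin.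

How often such an estimate holds was counted on some computed cases of the class; for further cases it may hold less often.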